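How high is the barrier of this step, and how much does that figure depend on the way it is computed?

Take the groups on and next to the reacting atoms as they are drawn in `C[C@@H:4](/[N:7]=[CH:6]/N)[CH:8]=O>>C/[CH:4]=[N:7]\[C@H:6](N)[CH:8]=O`. What is called its class here: steps of two public data sets, computed anew, whose bonds form, break and change in order between the same elements and in the same pattern as this one's.

In the reactant, C4 is a saturated carbon with four different neighbours: a methyl group, a hydrogen, N7 and C8. C8 is the carbon of an aldehyde group: it bears a doubly bonded oxygen and one hydrogen. N7 carries no hydrogen; it is singly bonded to C4 and doubly bonded to C6. C6 bears a hydrogen and an amino group, whose nitrogen stands next to a reacting atom and has no bond on the list of changes. The molecule is an open chain with no formal charges.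

Now read across the arrow. The aldehyde group changes its carbon partner: C8 leaves C4 and ends up on C6, the carbon bonded to N7 on its other side. The C8-C6 bond forms and C4-C8 breaks. In the same step, C4-N7 rises to a double bond and C6-N7 drops to a single bond. No hydrogen changes its atom, and the carbon-oxygen double bond of the aldehyde group stays as drawn. At the saddle point, the reacting atoms C4, N7, C6 and C8 form a ring of four atoms.

The product is again an open chain, with the aldehyde group on C6. C4 now bears the methyl group, its hydrogen and doubly bonded N7, while C6 has become the saturated carbon with four different neighbours.

The geometries come from B3LYP-D3(BJ)/def2-SVP; the barriers, electronic energies in the gas phase, count from the minimum at the reactant end of the path. +2.0 kcal/mol: by so much this step's barrier moves from M06-2X/def2-TZVP, 76.2 kcal/mol, to ωB97M-V/def2-TZVP, 78.2 kcal/mol. For that change the class's median is +0.7 kcal/mol over 135 steps computed alike; eight of ten lie between -1.7 kcal/mol and +2.5 kcal/mol; this step lies inside that span. For a next step of this class computed alike: add the class's median to the barrier at M06-2X/def2-TZVP and allow for 2.4 kcal/mol: in eight of ten or more of these steps the sum lay that near the barrier at ωB97M-V/def2-TZVP. For this step too the sum came within the allowance: 76.9 kcal/mol, 1.3 kcal/mol from its barrier at ωB97M-V/def2-TZVP; taken as it is, the barrier at M06-2X/def2-TZVP misses that at ωB97M-V/def2-TZVP by 2.0 kcal/mol; this step is one of the 135 steps counted.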